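Two bonds to hydrogen are at stake in this drawing: `CCC(=O)/[C:4](=[CH:5]/[CH-:7][N+]#[C:1]C)[CH3:2]>>CCC(=O)[C:4](/[CH:5]=[CH:7]\N=[CH:1]\C)=[CH2:2]`. H2-C2 breaks and H2-C1 forms: H2 moves from the methyl carbon C2, which hangs on C4, to C1, the nitrile carbon, which carries a methyl group of its own. The carbon chain changes too. C2-C4 rises to a double bond, C4-C5 drops to a single bond, and C5-C7 rises to a double bond. The carbon-nitrogen triple bond at C1 becomes a double bond, and the formal charges on C7 and on nitrogen are gone in the product. The ketone on C4 is drawn alike on both sides.

The step drawn here, read from left to right, is a [1,6] shift of hydrogen from a methyl group, cis to the dipole on the far carbon of the vinyl group, to the nitrile carbon of a C-vinyl nitrile ylide, giving a 2-azatriene.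

For a chemist planning around this step, the practical questions are plain. How high is the barrier? And how far does that figure shift with the kind of energy quoted for the same saddle point?

Unless something else is named, barriers are counted from the minimum at the reactant end of the path and given in electronic energy, in the gas phase, at ωB97M-V/def2-TZVP//B3LYP-D3(BJ)/def2-SVP. Counted that way, H2 faces a barrier of 13.1 kcal/mol at ωB97M-V/def2-TZVP//B3LYP-D3(BJ)/def2-SVP in the gas phase, in electronic energy, above the minimum at the reactant end of the path.

Now for the other kinds of energy, one at a time. Zero-point energy is the energy of vibration that every molecule keeps even in its ground state. With that term included, the step shows a barrier of 10.9 kcal/mol at ωB97M-V/def2-TZVP//B3LYP-D3(BJ)/def2-SVP in the gas phase, in electronic energy with zero-point energy, above the minimum at the reactant end of the path. The barrier, counted from the minimum at the reactant end of the path, falls by 2.2 kcal/mol when electronic energy with zero-point energy takes the place of electronic energy at B3LYP-D3(BJ)/def2-SVP in the gas phase.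

Enthalpy is the next stop. Here the step shows a barrier of 9.9 kcal/mol at ωB97M-V/def2-TZVP//B3LYP-D3(BJ)/def2-SVP in the gas phase, in enthalpy, above the minimum at the reactant end of the path. The barrier, counted from the minimum at the reactant end of the path, falls by 3.2 kcal/mol when enthalpy takes the place of electronic energy at B3LYP-D3(BJ)/def2-SVP in the gas phase.

Free energy comes after that, with all vibrations treated as harmonic. The step carries a barrier of 12.8 kcal/mol at ωB97M-V/def2-TZVP//B3LYP-D3(BJ)/def2-SVP in the gas phase, in free energy (harmonic, 1 atm), above the minimum at the reactant end of the path. The barrier, counted from the minimum at the reactant end of the path, moves by 0.3 kcal/mol when free energy (harmonic, 1 atm) takes the place of electronic energy at B3LYP-D3(BJ)/def2-SVP in the gas phase: the two values count as about the same.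

The treatment of the low modes is the next choice. The same saddle point carries a barrier of 12.1 kcal/mol at ωB97M-V/def2-TZVP//B3LYP-D3(BJ)/def2-SVP in the gas phase, in free energy (low modes after Grimme, 1 atm), above the minimum at the reactant end of the path. The barrier, counted from the minimum at the reactant end of the path, moves by 1.0 kcal/mol when free energy (low modes after Grimme, 1 atm) takes the place of electronic energy at B3LYP-D3(BJ)/def2-SVP in the gas phase: the two values count as about the same.

The last choice is the standard state. The harmonic treatment gives a barrier of 12.8 kcal/mol at ωB97M-V/def2-TZVP//B3LYP-D3(BJ)/def2-SVP in the gas phase, in free energy (harmonic, 1 M), above the minimum at the reactant end of the path. The treatment after Grimme gives a barrier of 12.1 kcal/mol at ωB97M-V/def2-TZVP//B3LYP-D3(BJ)/def2-SVP in the gas phase, in free energy (low modes after Grimme, 1 M), above the minimum at the reactant end of the path.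

Where does the step lead? The drawn change has a -13.3 kcal/mol reaction energy at B3LYP-D3(BJ)/def2-SVP in the gas phase, in electronic energy, between the minima at the two ends of the path. It also has a -21.7 kcal/mol reaction energy at ωB97M-V/def2-TZVP//B3LYP-D3(BJ)/def2-SVP in the gas phase, in electronic energy, between the minima at the two ends of the path.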